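On seeing `[CH3:3][C:7]#[N:11].C[CH:9](C)[CH2:4][OH:8]>>C[CH2:9]C.[O:8]=[CH2:4].[NH:11]=[C:7]=[CH2:3]`, the forecaster reasoned that an alcohol would be broken up while a nitrile was reshaped, all in a single event. The labels sort the atoms: partner A is `[CH3:3][C:7]#[N:11]`, which bears C3, C7, H3 and N11, and partner B is `C[CH:9](C)[CH2:4][OH:8]`, which bears C4, H8, O8 and C9. As drawn, C9-H3 and H8-N11 form, while C3-H3, O8-H8 and C9-C4 break. The reacting atoms make a ring of eight: H3, C3, C7, N11, H8, O8, C4 and C9.

The forecaster reasoned that H3 would leave a saturated methyl carbon of weak acidity for C9, a poor acceptor. It reasoned that C9-C4 would have to stretch a long way before the forming carbonyl at C4 brought any stabilisation. The forecaster judged that partner A would end less stable than it began, and that the step should be endothermic. A late transition state should follow from that. C9-C4 should then stand well stretched, and the new C9-H3 should already be fairly short. The forecaster thought that a ring of this size would lack orbital assistance. The forecaster concluded that all these obstacles would weigh on the barrier.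

What has to be known first is where the atoms stand at the saddle point. How long is the breaking carbon-carbon bond there? The calculation runs from C9-C4 measuring 1.54 Å at the reactant end of the path to C9-C4 measuring 2.24 Å at the transition state. The forecast of 2.15 Å for C9-C4 is 0.09 Å shorter than the calculated value and counts as a hit.

And the new bond to C9? The optimised structure has C9-H3 measuring 1.28 Å, on the way to C9-H3 measuring 1.10 Å at the product end of the path. The blind forecast of 1.35 Å for C9-H3 at the transition state is 0.07 Å longer than the calculated value and counts as a hit.

Two lengths cannot speak for the whole ring, so the hydrogens need checking as well. At C3, the computed path goes from C3-H3 measuring 1.10 Å at the reactant end of the path to C3-H3 measuring 1.66 Å at the transition state. Around H8 stand O8-H8 measuring 0.97 Å at the reactant end of the path, then O8-H8 measuring 1.06 Å at the transition state and H8-N11 measuring 1.54 Å.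

Lengths of different bonds are hard to compare, and a common measure is wanted. That measure is bond order: the bond orders are of Wiberg's kind, in the IAO basis and the charges are IAO charges, at B3LYP-D3(BJ)/def2-SVP. What does it say of the bonds around H3? C3-H3 stands at 69% of its change in bond order at the transition state, and C9-H3 stands at 59% of its change in bond order. And of the carbon-carbon bond? C9-C4 stands at 67% of its change in bond order. Around H8, O8-H8 stands at 26% of its change in bond order, and H8-N11 stands at 20% of its change in bond order. The bonds that only change in order remain to be seen: the saddle point carries a bond order of 1.33 for C3-C7, a bond order of 2.52 for C7-N11 and a bond order of 1.41 for C4-O8. What, then, is the position of the whole structure on the path? The several forming and breaking bonds have made 48% of their change in bond order on average. The blind forecast that the transition state would be late does not hold: the transition state is central.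

Does anything on the path mark a separate event? The path runs in one stage, and along the path C9-C4 changes before H8-N11. Which bonds move as pairs? Along the path C3-H3 and C9-H3 change together, and along the path O8-H8 and H8-N11 change together.

Where does the charge go meanwhile? Partner A has taken up 0.29 e of charge at the transition state, and partner B has given up 0.29 e of charge at the transition state.

Only now can the cost be asked about. Barriers are counted from the complex of the two partners; unless something else is named they are given in electronic energy, in the gas phase, at M06-2X/def2-TZVP//B3LYP-D3(BJ)/def2-SVP. What lies between the two ends of the path? The step carries a 44.5 kcal/mol reaction energy in electronic energy between the minima at the two ends of the path at M06-2X/def2-TZVP//B3LYP-D3(BJ)/def2-SVP in the gas phase. And what is paid to bend each molecule into its saddle-point shape? The electronic distortion energy of partner B at B3LYP-D3(BJ)/def2-SVP in the gas phase, 75.3 kcal/mol, is larger than that of partner A, 49.6 kcal/mol. The 49.6 kcal/mol of electronic energy to distort partner A, the 75.3 kcal/mol of electronic energy to distort partner B and the electronic interaction energy of -44.9 kcal/mol between them add up to the barrier of 80.0 kcal/mol in electronic energy above the separated molecules at B3LYP-D3(BJ)/def2-SVP in the gas phase.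

How high, then, is the climb from the complex? The step has a barrier in electronic energy above the complex of the two partners at M06-2X/def2-TZVP//B3LYP-D3(BJ)/def2-SVP in the gas phase that comes to 95.5 kcal/mol. The blind forecast of 75.0 kcal/mol for the barrier in electronic energy above the complex of the two partners at M06-2X/def2-TZVP//B3LYP-D3(BJ)/def2-SVP in the gas phase lies 20.5 kcal/mol under the calculated value.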